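Take the first structure as drawn, `C[C-]=[N+]=C(O)C(C)C`, or with its labels `C[CH:3](C)[C:6](O)=[N+:8]=[C-:2]C`. Read it atom by atom. C2 is a carbon with a formal negative charge and one methyl group, and it is doubly bonded to N8. N8 bears the formal positive charge and is doubly bonded to C6. C6 holds a hydroxyl group and C3. C3 holds two methyl groups and H3. What does the opening step change in this molecule? In the calculation, in step 1 C2-H3 forms and C3-H3 breaks.

That names the two sides of the step, but it says nothing about the picture in the middle. Two things have to be known about the saddle point: where does H3 sit between its two carbons, and what is each contact worth as a bond? On distance the calculation finds 1.36 Å for C3-H3 and 1.56 Å for C2-H3 at the saddle point of step 1. Distances alone leave the second question open, and a bond order needs a definition before it is quoted: bond orders are Wiberg bond orders in the IAO basis and charges are IAO charges, at B3LYP-D3(BJ)/def2-SVP on the data set's geometries. By that measure the two contacts of this hydrogen come out as a bond order of 0.50 for C3-H3 at the saddle point of step 1 and a bond order of 0.40 for C2-H3.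

Does the skeleton between the two carbons take part as well? The drawings say it must. Between the reactant and the product C6-C3 rises to a double bond and C6-N8 drops to a single bond. How much of that redrawing shows at the saddle point? Computed there are a bond order of 1.21 for C6-C3 and a bond order of 1.37 for C6-N8.

The product of the first step is `C/C=N/C(O)=C(C)C`, with labels `C[C:3](C)=[C:6](O)/[N:8]=[CH:2]/C`. What can be read off it? The former H3 now sits on C2. C3 has its two methyl groups and a double bond to C6. The nitrogen is singly bonded to C6 and doubly bonded to C2, and both formal charges are gone. No ring has been made or opened: the row of atoms C3, C6, N8, C2 is an open one.

Before any label is carried into the next step, a sceptic asks what such a label is worth. An atom keeps its label through the whole chain. Among like atoms of a molecule, which one carries a label on is our convention, no finding.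

What is there for the second step to work on? C3 and C2 are the two outer atoms of that four-atom row, and each of them is part of a double bond. In the calculation, in step 2 C3-C2 forms. At the saddle point the reacting atoms form a ring of four atoms. How close are the two carbons in that picture, and what is the contact worth? The optimised geometry shows C3-C2 measuring 2.19 Å at the saddle point of step 2, along with a bond order of 0.51 for C3-C2.

Three other bonds of the ring are redrawn between the two sides of this step. C6-C3 drops to a single bond, C6-N8 rises to a double bond, and C2-N8 drops to a single bond. Where do these three stand at the saddle point? Computed there are a bond order of 1.23 for C6-C3, a bond order of 1.50 for C6-N8 and a bond order of 1.30 for C2-N8.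

The product is `CC1N=C(O)C1(C)C`, with labels `C[C:3]1(C)[C:6](O)=[N:8][CH:2]1C`. The drawing now holds a four-membered ring. Its members are C3, C6, N8 and C2. C3 is a ring carbon with two methyl groups, C6 keeps the hydroxyl group and is doubly bonded to N8, and C2 carries a methyl group.

From the first structure to the last, by the labels: C2-H3 and C3-C2 are there at the end and were not at the start; C3-H3 was there at the start and is not at the end.

That is what the drawings and the two saddle points show. What does each step cost, what kind of energy is meant, whose numbers are these, and how firmly is each saddle point tied to its two sides?

At B3LYP-D3/TZVP in the gas phase, all energies are electronic energies, without zero-point or thermal corrections; a barrier counts from the molecule before its step, optimised on its own. Bond orders and charges are ours, at B3LYP-D3(BJ)/def2-SVP on the RGD1 data set's geometries; the energies, at B3LYP-D3/TZVP, are the set's own; it tied each saddle point to its reaction by a trained classifier and reports no path followed from any of them at a DFT level. The data set lists step 1 in the opposite direction: there the side told here as the reactant is listed as the product, and the barrier told here is counted from the data set's own energies of the saddle point and of that side. Each step is an entry of its own in the data set; we have joined them: one entry's product is the next entry's reactant, and its energies in the two entries agree within 0.05 kcal/mol. Whether a molecule would take this road, the numbers do not say. The profile in kcal/mol, heights counted from the starting molecule: step 1, a barrier of 25.7 to a saddle point at 25.7, product at -29.9; step 2, a barrier of 39.5 to a saddle point at 9.6, product at -28.0.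

How is one of these heights made? The product of step 1 lies 29.9 kcal/mol below the starting molecule; step 2's barrier is 39.5 kcal/mol; so its saddle point lies 9.6 kcal/mol above the starting molecule. Which point of the profile stands above all the others? The highest point of this chain is the saddle point of step 1, 25.7 kcal/mol above the starting molecule. Is the top of the profile also where the greatest rise is found? The largest rise from a point of this chain to a later saddle point is 39.5 kcal/mol, from the product of step 1 to the saddle point of step 2. Where does the last structure lie? This chain ends 28.0 kcal/mol below the starting molecule. What, then, may be said of the two steps set against each other? Step 2 has the largest barrier, 39.5 kcal/mol, which is also the largest rise to any later saddle point: judged by electronic energy, it is the slowest step of this chain. The slowest step of this chain is not its highest point: step 2 has the largest barrier, and the highest point is the saddle point of step 1.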